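`CC(=O)[C:4]#[N+:7][O-:9].CO/[CH:1]=[CH:8]/[N+](=O)[O-]`

Five atoms carry the whole change: C4, N7 and O9 of `CC(=O)[C:4]#[N+:7][O-:9]`, and C1 and C8 of `CO/[CH:1]=[CH:8]/[N+](=O)[O-]`. At the transition state these reacting atoms form a ring of five atoms.

What is bonded to what at the start? In the nitrile oxide, C4 bears the acetyl group and is drawn with a triple bond to N7. N7 carries a formal positive charge, and O9, joined to N7 alone, carries a formal negative one. In the alkene, C1 bears the methoxy group and C8 bears the nitro group, with a double bond drawn between them.

What has to happen to reach `CO[C@H:1]1[O:9][N:7]=[C:4](C(C)=O)[C@@H:8]1[N+](=O)[O-]`? C4-C8 forms and O9-C1 forms. C4-N7 drops to a double bond, and C8-C1 drops to a single bond. In the product C4 still holds its acetyl group, C1 holds both the methoxy oxygen and O9, and C8 keeps the nitro group.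

Three things are open. How high is the climb? Where on the path does the transition state lie? How do the two new bonds stand at given points of the path?

Two conventions come before any number. For the energies, the level is B3LYP-D3(BJ)/def2-SVP in the gas phase and the energies are given in electronic energy, unless something else is named; a barrier is counted from the complex of the two partners. For the bonding, the charges are IAO charges and the bond orders are of Wiberg's kind, in the IAO basis.

The place to look on the way up is the pair of gaps between the partners, C4 to C8 and O9 to C1. In the calculation, 24% into the stretch of the path in which the bonds change, the electronic energy at B3LYP-D3(BJ)/def2-SVP in the gas phase stands at 15.3 kcal/mol above the complex of the two partners; C4-C8 is 2.32 Å long (bond order 0.19), O9-C1 is 2.39 Å long (0.14).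

Where does the transition state lie? According to the computed path, the transition state comes at 33% of the stretch of the path in which the bonds change. In terms of the bonds, judged by how far the bond changes have come, the transition state is early.

How high is the top? The path's own level yields a barrier in electronic energy above the complex of the two partners at B3LYP-D3(BJ)/def2-SVP in the gas phase that comes to 16.2 kcal/mol. Single-point energies on the same geometries yield a barrier in electronic energy above the complex of the two partners at ωB97M-V/def2-TZVP//B3LYP-D3(BJ)/def2-SVP in the gas phase that comes to 18.8 kcal/mol.

Does the path pause anywhere between the two ends? As computed, the path has a single stage.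

How does each of the two new bonds come along? For the carbon-carbon bond, C4-C8 reaches half of its change at 45% of the stretch of the path in which the bonds change. For the oxygen-carbon bond, O9-C1 reaches half of its change at 60% of that stretch.

What remains is the product end of the stretch, where the ring atoms are to be looked at again, with the same two distances and the energy beside them. There, 99% into the stretch of the path in which the bonds change, the electronic energy at B3LYP-D3(BJ)/def2-SVP in the gas phase stands at 23.4 kcal/mol below the complex of the two partners; C4-C8 is 1.55 Å long (bond order 0.96), O9-C1 is 1.58 Å long (0.79).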